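`CC(C)/[CH:9]=[S+:6]/[O-:4].C1CC1[CH:3]=[CH2:2]>>CC(C)[C@@H:9]1[S:6][O:4][C@H:3](C2CC2)[CH2:2]1`

`CC(C)/[CH:9]=[S+:6]/[O-:4].Fc1c(F)c(F)c([CH:3]=[CH2:2])c(F)c1F>>CC(C)[C@H:9]1[S:6][O:4][C@@H:3](c2c(F)c(F)c(F)c(F)c2F)[CH2:2]1`

Read from left to right, both reactions drawn here are of one class: each is a 1,3-dipolar cycloaddition of a sulfine (a thiocarbonyl oxide) to an alkene.

The single change lies on C3: the cyclopropyl member carries a cyclopropyl group there, and the pentafluorophenyl member carries a pentafluorophenyl group. C3 is one of the reacting atoms, and the new O4-C3 bond forms on it, so the varied group stands directly on an atom that gains a bond. The sulfine is the same in both members: C9 bears an isopropyl group and one hydrogen and is double-bonded to S6, and S6, with a positive formal charge, is bonded to O4, with a negative formal charge. The other partner in each member is a monosubstituted alkene: C2 is a terminal methylene carbon double-bonded to C3, and C3 bears one hydrogen beside the varied group. In the cyclopropyl member that group is a saturated three-membered carbon ring joined through one ring carbon; in the pentafluorophenyl member it is a benzene ring joined through one ring carbon, with fluorine on each of the five remaining ring carbons. Two bonds form in both members, C9-C2 and O4-C3. C9-S6 drops to a single bond, and C2-C3 drops to a single bond. Each product is a neutral five-membered ring running C9, S6, O4, C3, C2 and back to C9, with the isopropyl group on C9 and the varied group on C3.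

Which barrier is the lower is said only for gaps over 1.0 kcal/mol; for either member a barrier is the height above the separated molecules; each structure is the one optimised at B3LYP-D3(BJ)/def2-SVP, whatever the level of its energy; the numbers compared are electronic energies in the gas phase. Each member's transition state is the endo one; the exo paths are not compared here. At B3LYP-D3(BJ)/def2-SVP, the cyclopropyl member has a barrier of 8.1 kcal/mol and the pentafluorophenyl member one of 3.8 kcal/mol: the two lie 4.3 kcal/mol apart, and the pentafluorophenyl member has the lower barrier. The cyclopropyl member comes to a barrier of 17.3 kcal/mol at B3LYP-D3(BJ)/def2-TZVP, the pentafluorophenyl member to one of 13.4 kcal/mol; the gap is 3.9 kcal/mol, and the lower barrier is the pentafluorophenyl member's. With the change of level the cyclopropyl member's barrier moves by +9.2 kcal/mol and the pentafluorophenyl member's by +9.6 kcal/mol: the gap (the pentafluorophenyl member's barrier less the cyclopropyl member's) goes from -4.3 kcal/mol to -3.9 kcal/mol and so moves by 0.4 kcal/mol. Across 436 counted pairs of 356 reactions in this class, by size, the median move is 9.1 kcal/mol for a barrier and 0.9 kcal/mol for a gap, and eight gaps of ten move by 1.5 kcal/mol or less; among the 297 pairs with a called gap at B3LYP-D3(BJ)/def2-SVP the order is the same at B3LYP-D3(BJ)/def2-TZVP for 243, the other way round for none and too close to call for 54; this pair is among those counted. As for a further pair of this class, what the gap is at B3LYP-D3(BJ)/def2-SVP serves as the estimate at B3LYP-D3(BJ)/def2-TZVP, and 1.5 kcal/mol is what eight of ten keep within; a barrier by itself moves by 9.1 kcal/mol in the median, at least twice as far as a gap (0.9 kcal/mol); the 1.5 kcal/mol comes from the spread of the gaps' moves and holds nothing of the error of either level. Worked on this pair: a move of 0.4 kcal/mol, within the 1.5 kcal/mol that eight of ten keep; and the order stands: the lower barrier is the pentafluorophenyl member's at B3LYP-D3(BJ)/def2-SVP and at B3LYP-D3(BJ)/def2-TZVP.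

How often such an estimate holds was counted on some computed cases of the class; for further cases it may hold less often.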